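The 3,5-difluorophenyl member: `CC[C@@:2]1(c2cc(F)cc(F)c2)[CH2:6][C:4](=O)[O:1]1>>CC[C:2](c1cc(F)cc(F)c1)=[O:1].O=[C:4]=[CH2:6]`

The cyclobutyl member: `CC[C@@:2]1(C2CCC2)[CH2:6][C:4](=O)[O:1]1>>CC[C:2](C1CCC1)=[O:1].O=[C:4]=[CH2:6]`

The pair shown is made of two reactions of a single class: each time, from left to right as drawn, a [2+2] cycloreversion of a beta-lactone to a ketene and a carbonyl compound.

The 3,5-difluorophenyl member and the cyclobutyl member share one frame: each has a single molecule with a four-membered ring on the left-hand side. The ring atoms are, in sequence, O1, C2, C6 and C4. C4 also bears a doubly bonded oxygen atom, and C2 bears an ethyl group and one further group. The right-hand side of each reaction holds two separate molecules: a ketone containing C2 and O1, and ketene, containing C6, C4 and the oxygen atom on C4. Two bonds of the ring break, C6-C2 and O1-C4. Of the two ring bonds that remain, C2-O1 rises to a double bond, and C6-C4 rises to a double bond. No bond joins atoms that were unbonded on the left-hand side. The stereocentre drawn at C2 is gone on the right-hand side, where C2 has three neighbours. The one group that is changed is the further group on C2. In the 3,5-difluorophenyl member it is a benzene ring with two fluorine atoms; in the cyclobutyl member it is a cyclobutane ring. On the left-hand side this group sits directly on C2, an atom whose bonds change. On the right-hand side it sits on C2 of the ketone, the carbonyl carbon. The ketene carries no part of it and is the same molecule in both members.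

Structures are not part of the comparison: reactants and products are those optimised at B3LYP-D3(BJ)/def2-SVP for both levels; which member has the lower, that is the more negative, reaction energy is said only for differences above 1.0 kcal/mol; the four reaction energies are electronic energies, computed for the gas phase; for both members the reaction energy is taken between the separate, relaxed molecules of the two sides, right-hand side less left-hand side. For the reaction energy at B3LYP-D3(BJ)/def2-SVP the calculation returns 26.3 kcal/mol for the 3,5-difluorophenyl member and 28.7 kcal/mol for the cyclobutyl member: a difference of 2.4 kcal/mol, and the 3,5-difluorophenyl member lies lower. The reaction energies at B3LYP-D3(BJ)/def2-TZVP are 20.7 kcal/mol (the 3,5-difluorophenyl member) and 22.8 kcal/mol (the cyclobutyl member); the difference comes to 2.1 kcal/mol, and the lower value belongs to the 3,5-difluorophenyl member. On paper, the cyclobutyl member's reaction forwards and the 3,5-difluorophenyl member's backwards add up to an exchange, whose energy is the cyclobutyl member's reaction energy less the 3,5-difluorophenyl member's. On going from B3LYP-D3(BJ)/def2-SVP to B3LYP-D3(BJ)/def2-TZVP the reaction energy of the 3,5-difluorophenyl member shifts by -5.6 kcal/mol, the one of the cyclobutyl member by -5.9 kcal/mol; the difference between the two changes by 0.3 kcal/mol, from +2.4 kcal/mol to +2.1 kcal/mol. The count for this class covers 170 pairs built from 138 reactions: a reaction energy shifts by 5.8 kcal/mol in the median, a difference by 0.3 kcal/mol (sizes only); eight in ten differences change by 0.8 kcal/mol at most; for the 136 pairs that can be ranked at B3LYP-D3(BJ)/def2-SVP, the ranking at B3LYP-D3(BJ)/def2-TZVP is the same in 131, reversed in none and too close to call in 5; this pair was itself counted for the class. If a further pair from the class is to be judged, estimate the difference at B3LYP-D3(BJ)/def2-TZVP by the one at B3LYP-D3(BJ)/def2-SVP; eight times out of ten the two lie within 0.8 kcal/mol; in 131 of the 136 ranked pairs the lower member stays the same; a difference changes by 0.3 kcal/mol in the median, a reaction energy on its own shifts by 5.8 kcal/mol: at least twice as much; whether either level is right in itself, these counts do not say. This pair's own difference changes by 0.3 kcal/mol between the two settings, within the rule's 0.8 kcal/mol; and the 3,5-difluorophenyl member keeps the lower reaction energy from B3LYP-D3(BJ)/def2-SVP to B3LYP-D3(BJ)/def2-TZVP.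

How often such an estimate holds was counted on some computed cases of the class; for further cases it may hold less often.

On the same geometries the more reliable ωB97M-V/def2-TZVP gives reaction energies of +27.8 kcal/mol for the 3,5-difluorophenyl member and +29.7 kcal/mol for the cyclobutyl member.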